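Which bonds change in `c1cc([C@H:4]2[N:9]=[CH:8][CH2:5]2)ccn1>>c1cc(/[CH:4]=[N:9]\[CH:8]=[CH2:5])ccn1`, and how high is the barrier to it?

C5-C4 breaks: that is the one bond lost outright, and it is the bond that holds the ring shut. No bond forms between atoms that were apart; the other three changes are changes of order among atoms already joined. C5-C8 rises to a double bond. N9-C4 rises to a double bond. C8-N9 drops to a single bond.

Now look at what those four changes do to the skeleton. The reactant is a four-membered ring of three carbons and one nitrogen, with one double bond in it, between carbon and nitrogen. Walk round it from the carbon that bears the substituent. C4 holds one hydrogen and the six-membered ring, and it is bonded to N9 and C5. N9 is doubly bonded to C8, C8 carries one hydrogen, and C5 is a methylene carbon bonded to both C8 and C4.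

With C5-C4 broken, the same atoms form an open chain, C5, C8, N9, C4, and the drawn product has a double bond at each end of that chain with a single bond in the middle. In curly-arrow terms two electron pairs move: the pair of C5-C4 goes to C5-C8, and the double-bond pair of C8-N9 goes to N9-C4. No hydrogen moves: C5 keeps two, C8 one and C4 one. C4 is a stereocentre in the reactant, with four different groups on it, and in the product it is a doubly bonded carbon with that stereocentre gone. The six-membered ring takes part in none of these changes, and its atoms carry no labels. One molecule opens into one isomer, and the quantity to ask about is the height of the saddle point between the two structures.

Each number in a solvent rests on single points at the gas-phase geometries, in electronic energy at B3LYP-D3(BJ)/def2-SVP, and is set against the gas phase; the barrier is counted from the minimum at the reactant end of the path; up to 0.5 kcal/mol counts as about the same. For this ring opening the calculation finds a barrier of 34.3 kcal/mol in the gas phase. The six-membered ring stays attached to C4 on both sides of the arrow. With the conductor-like model, acetonitrile leaves the barrier unchanged to the tenth of a kcal/mol; toluene leaves it unchanged to the tenth of a kcal/mol: both count as about the same as in the gas phase. With SMD, acetonitrile raises the barrier by 1.0 kcal/mol; toluene raises it by 1.1 kcal/mol. Between the conductor-like model and SMD the barrier differs most for toluene: by 1.1 kcal/mol, SMD's being the higher. By charge is meant the IAO charge. The labelled atoms are C4, which bears the unlabelled ring, the methylene carbon C5, the imine carbon C8 and the nitrogen N9; at them C5-C4 breaks, C5-C8 rises to a double bond, N9-C4 rises to a double bond and C8-N9 drops to a single bond. The labelled atoms bear about as much charge, whatever its sign, at the transition state as at the reactant end of the path. In every 100 steps computed alike whose labelled atoms bear about as much charge, signs aside, at the transition state, acetonitrile in the conductor-like model lowers the barrier in 51, raises it in 16 and leaves it about the same in 33: this step belongs to the 33 with about the same barrier; in SMD acetonitrile raises this step's barrier.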